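`C[CH:7]([OH:9])[C:5](O)(O)[CH:8]=O`

Making C8-O9 and breaking C5-C8 and C7-O9 in `C[CH:7]([OH:9])[C:5](O)(O)[CH:8]=O>>C[CH:7]=[C:5](O)O.O=[CH:8][OH:9]`: what does this step do to its atoms, and how far does its barrier differ between two kinds of calculation, measured against steps of its like? Sorted by what happens to the bonds, this step stands with steps that start from one molecule, from two public data sets, recomputed alike, in which likewise a carbon-oxygen bond forms, a carbon-carbon bond breaks, a carbon-oxygen bond breaks and a carbon-carbon single bond becomes a double bond. Of a structure only the changing bonds, and which of them have an atom in common, decide on membership; 10 non-hydrogen atoms is the largest member's size.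

The answer starts from the single reactant, a chain of four carbon atoms. C7 bears the methyl group, a hydrogen and the hydroxyl group of O9, and it is bonded to C5. C5 bears two further hydroxyl groups and links C7 to C8. C8 is the aldehyde carbon, with its hydrogen and its doubly bonded oxygen. O9 and C8 stand three bonds apart along the path through C7 and C5. In this one step, C8-O9 forms across that path, C7-O9 breaks and C5-C8 breaks. At the saddle point, C5, C7, O9 and C8 make up a ring of four atoms. C5-C7 rises to a double bond. Two molecules result. In the first, that new double bond joins C5, bearing two hydroxyl groups, to C7, bearing the methyl group and a hydrogen. The second is formic acid, in which C8 now bears the hydroxyl group of O9 beside its hydrogen and carbonyl oxygen.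

On geometries from B3LYP-D3(BJ)/def2-SVP throughout: electronic energies in the gas phase, with barriers from the minimum at the reactant end of the path. This step's barrier reads 60.9 kcal/mol at M06-2X/def2-TZVP and 58.4 kcal/mol at ωB97M-V/def2-TZVP, a move by -2.5 kcal/mol. The class's own record, 343 steps computed alike: a median move of -2.2 kcal/mol, eight of ten from -3.1 kcal/mol to -0.5 kcal/mol: this step lies inside that span. The barrier at ωB97M-V/def2-TZVP of a next step computed alike is estimated by its barrier at M06-2X/def2-TZVP with the class's median added, give or take 1.7 kcal/mol: of the steps counted, eight of ten or more bear that out. If nothing is added, this step's barrier at M06-2X/def2-TZVP is 2.5 kcal/mol off the one at ωB97M-V/def2-TZVP; the sum with the median, 58.7 kcal/mol, is 0.3 kcal/mol off, within the allowance. The 343 steps counted include this step.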